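Which groups sit on the reacting atoms in this reaction, `CO[C:9]([O:8][CH2:5][C:6](c1ccco1)=[CH2:3])=[S:1]>>CO[C:9](=[O:8])[S:1][CH2:3][C:6](c1ccco1)=[CH2:5]`? In the reactant, C9 bears a methoxy group, a double bond to S1 and a single bond to O8. O8 leads on to the methylene carbon C5, and C5 is joined to C6. C6 carries a furan ring through one of its ring carbons, and a double bond joins it to the methylene carbon C3. As drawn, from left to right, this step is a concerted [3,3] rearrangement of an O-allylic thiono compound to the S-allylic thiolo compound. What has to change between the labelled atoms? The O8-C5 bond breaks, and the S1-C3 bond forms. C9-O8 rises to a double bond, and S1-C9 drops to a single bond. You see the same exchange along the carbon chain: C5-C6 rises to a double bond, and C6-C3 drops to a single bond. And what is new in the product? You now find S1 bonded to the methylene carbon C3, O8 as the carbonyl oxygen on C9, and C5 as the methylene end of the new alkene. Counted from the reactant at its lowest located minimum: electronic energies, gas phase, geometries from B3LYP-D3(BJ)/def2-SVP throughout. This step's numbers are for its chair transition state. Between B3LYP-D3(BJ)/def2-SVP and ωB97M-V/def2-TZVP this step's barrier moves by +4.9 kcal/mol: from 27.0 kcal/mol to 31.9 kcal/mol. In its class, 201 steps computed alike, the same change comes to +5.1 kcal/mol in the median and to between +4.1 kcal/mol and +5.8 kcal/mol in eight of ten: this step lies inside that span. A next step of this class computed alike: its barrier at B3LYP-D3(BJ)/def2-SVP plus the class's median, give or take 1.0 kcal/mol, is what to expect at ωB97M-V/def2-TZVP: it held in eight of ten or more of these steps. Left as it stands, this step's 27.0 kcal/mol at B3LYP-D3(BJ)/def2-SVP lies 4.9 kcal/mol from its barrier at ωB97M-V/def2-TZVP; with the median added the sum reads 32.1 kcal/mol and misses by 0.2 kcal/mol: within the allowance. None of the 201 steps counted is this step.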